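I begin with the forecaster's first thought, and that thought needs the drawing. Here is the step: `C[C:4](C)=[S+:8][O-:7].C[C:1]#[C:6]C=O>>C[C:4]1(C)[S:8][O:7][C:1](C)=[C:6]1C=O`. The step drawn here, read from left to right, is a 1,3-dipolar cycloaddition of a sulfine (a thiocarbonyl oxide) to an alkyne. Partner A is `C[C:4](C)=[S+:8][O-:7]`, which bears C4, O7 and S8, and partner B is `C[C:1]#[C:6]C=O`, which bears C1 and C6.

I read the drawing before anything else. C4 carries two methyl groups and a double bond to S8, and S8 carries O7. C1 and C6 are joined by a triple bond. C1 carries a methyl group and C6 carries the formyl group. Two bonds must form: C4-C6 and O7-C1. The product is a ring of five atoms, with C4, S8, O7, C1 and C6 in it. C4-S8 drops to a single bond in the drawn product, and C1 and C6 keep a double bond there.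

The forecaster thought of the formyl group straight away. It reasoned that this group makes the alkyne a good acceptor and lowers its empty orbital. The forecaster expected the main interaction to run from the filled orbital of partner A to the empty orbital of partner B. It reasoned that the biggest acceptor coefficient should sit on C1 and that O7 should engage that site. The forecaster concluded that O7-C1 should be the more advanced bond. It expected C4-C6 to be clearly longer at the saddle point. It reasoned that the two methyl groups on C4 and the formyl group on C6 should hold that bond back, and that the orbital match should be weaker there.

Then the barrier. The forecaster thought a reactive dipole and an activated alkyne should help. It expected the distortion of the linear alkyne and the two methyl groups at C4 to cost energy. It reasoned that the barrier above the complex of the two partners should come from that balance.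

Then the look of the saddle point. The forecaster expected a strongly exothermic step, and it reasoned that the transition state should not be late. It pictured one bond on its way and the other behind, and it concluded that the transition state should be central.

Now the calculation. The path runs in one stage. I go straight to the transition state and take the carbon-carbon bond. The calculation has C4-C6 at 2.62 Å at the transition state. The forecast of 2.35 Å for C4-C6 was 0.27 Å too short. The product has C4-C6 at 1.53 Å at the product end of the path.

Now the carbon-oxygen bond. The optimised structure has O7-C1 at 1.76 Å at the transition state. The forecast of 2.05 Å for O7-C1 was 0.29 Å too long. In the product I find O7-C1 at 1.34 Å at the product end of the path.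

Lengths are one measure. I want bond orders and charges as well. The bond orders are of Wiberg's kind, in the IAO basis and the charges are IAO charges, at B3LYP-D3(BJ)/def2-SVP. The new bonds stand at a bond order of 0.18 for C4-C6 at the transition state and a bond order of 0.52 for O7-C1. The old framework carries a bond order of 1.38 for C4-S8, a bond order of 2.21 for C6-C1 and a bond order of 1.04 for S8-O7. C4-C6 has made 19% of its change in bond order, and O7-C1 has made 46% of its change in bond order. The two forming bonds have made 32% of their change in bond order on average, and the calculation adds a synchronicity of 0.58 at the transition state. O7-C1 is further along than C4-C6 at the transition state. The blind forecast that the transition state would be central does not hold: this is an early transition state.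

Which way does charge move? Partner A has given up 0.18 e of charge at the transition state, and partner B has taken up 0.18 e of charge at the transition state. O7 starts with a charge of -0.82 e on O7 at the reactant end of the path and arrives at a charge of -0.62 e on O7 at the transition state. C4 starts with a charge of -0.16 e on C4 at the reactant end of the path and arrives at a charge of -0.05 e on C4 at the transition state. On the alkyne, C6 goes from a charge of -0.14 e on C6 at the reactant end of the path to a charge of -0.19 e on C6 at the transition state.

Energies are next. The level is ωB97M-V/def2-TZVP//B3LYP-D3(BJ)/def2-SVP in the gas phase and the energies are given in electronic energy, unless something else is named; a barrier is counted from the complex of the two partners. I take the frontier orbitals of the two partners. Partner A has the HOMO of partner A at -6.4 eV at B3LYP-D3(BJ)/def2-SVP, and partner B has the HOMO of partner B at -7.4 eV at B3LYP-D3(BJ)/def2-SVP. The gap from the HOMO of partner A to the LUMO of partner B at B3LYP-D3(BJ)/def2-SVP, 4.6 eV, is smaller than the gap from the HOMO of partner B to the LUMO of partner A at B3LYP-D3(BJ)/def2-SVP, 5.6 eV.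

Each partner must pay to reach its shape at the saddle point. The electronic distortion energy of partner A at B3LYP-D3(BJ)/def2-SVP in the gas phase, 11.8 kcal/mol, is smaller than that of partner B, 14.5 kcal/mol. Next comes an electronic interaction energy of -20.5 kcal/mol between the two distorted partners at the transition state at B3LYP-D3(BJ)/def2-SVP in the gas phase.

Where does the step end? The calculation places it at a reaction energy of -47.8 kcal/mol in electronic energy between the minima at the two ends of the path at ωB97M-V/def2-TZVP//B3LYP-D3(BJ)/def2-SVP in the gas phase.

One question remains: how high is the saddle point? The calculation gives a 26.1 kcal/mol barrier in electronic energy above the complex of the two partners at ωB97M-V/def2-TZVP//B3LYP-D3(BJ)/def2-SVP in the gas phase. The blind forecast of 16.0 kcal/mol for the barrier in electronic energy above the complex of the two partners at ωB97M-V/def2-TZVP//B3LYP-D3(BJ)/def2-SVP in the gas phase was 10.1 kcal/mol too low.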